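Reactants first. In `O=C[C:1]([CH:3]=[CH2:8])=[CH2:6]`, C1 bears a formyl group and is bonded to the methylene end C6 and to C3, and C3 carries the methylene end C8. In `c1coc(C[CH:4]=[O:5])c1`, the aldehyde carbon C4 holds O5 and a methylene link to a furan ring. The whole step as drawn: `O=C[C:1]([CH:3]=[CH2:8])=[CH2:6].c1coc(C[CH:4]=[O:5])c1>>O=C[C:1]1=[CH:3][CH2:8][O:5][C@H:4](Cc2ccco2)[CH2:6]1`. The step drawn here, read from left to right, is a hetero-Diels-Alder reaction of a diene with a heterodienophile.

Reading the drawing: C6-C4 and C8-O5 form. C1-C3 rises to a double bond, C6-C1 and C3-C8 each drop to a single bond, and C4-O5 drops to a single bond. The product has a six-membered ring holding O5, with the formyl group on C1 and the furan-bearing methylene on C4. At the saddle point the reacting atoms form a ring of six atoms, and the shape is exo.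

The saddle point and the minima on both sides were optimised at B3LYP-D3(BJ)/def2-SVP in gas phase. Every other level here is a single point on those structures. So, how high is the barrier at the starting level, and how far does the number differ from level to level? What does the reaction energy read at each?

Unless something else is named, barriers are counted from the separated molecules and given in electronic energy, in the gas phase, at B3LYP-D3(BJ)/def2-SVP. The calculation gives a barrier of 17.7 kcal/mol above the separated molecules, in electronic energy at B3LYP-D3(BJ)/def2-SVP in the gas phase. The two sides are separated by a reaction energy that comes to -32.3 kcal/mol between the separate, relaxed molecules of the two sides, in electronic energy at B3LYP-D3(BJ)/def2-SVP in the gas phase.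

Next, the same functional with another basis set. This single point has a barrier of 16.6 kcal/mol above the separated molecules, in electronic energy at B3LYP-D3(BJ)/6-31G(d)//B3LYP-D3(BJ)/def2-SVP in the gas phase. For the overall step it has a reaction energy that comes to -32.7 kcal/mol between the separate, relaxed molecules of the two sides, in electronic energy at B3LYP-D3(BJ)/6-31G(d)//B3LYP-D3(BJ)/def2-SVP in the gas phase. Set against B3LYP-D3(BJ)/def2-SVP, B3LYP-D3(BJ)/6-31G(d)//B3LYP-D3(BJ)/def2-SVP lowers the barrier, counted from the separated molecules, by 1.1 kcal/mol; both barriers are in electronic energy in the gas phase.

Now a second functional. Here the saddle point stands at a barrier of 18.4 kcal/mol above the separated molecules, in electronic energy at PBE0-D3(BJ)/def2-TZVP//B3LYP-D3(BJ)/def2-SVP in the gas phase. The overall step comes with a reaction energy that comes to -37.3 kcal/mol between the separate, relaxed molecules of the two sides, in electronic energy at PBE0-D3(BJ)/def2-TZVP//B3LYP-D3(BJ)/def2-SVP in the gas phase. Set against B3LYP-D3(BJ)/def2-SVP, PBE0-D3(BJ)/def2-TZVP//B3LYP-D3(BJ)/def2-SVP moves the barrier, counted from the separated molecules, by 0.7 kcal/mol: the two values count as about the same; both barriers are in electronic energy in the gas phase.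

A third functional comes with two basis sets, so two more single points to note. The one with the split-valence set has a barrier of 22.2 kcal/mol above the separated molecules, in electronic energy at M06-2X/6-311+G(d,p)//B3LYP-D3(BJ)/def2-SVP in the gas phase, alongside a reaction energy that comes to -34.7 kcal/mol between the separate, relaxed molecules of the two sides, in electronic energy at M06-2X/6-311+G(d,p)//B3LYP-D3(BJ)/def2-SVP in the gas phase. Set against B3LYP-D3(BJ)/def2-SVP, M06-2X/6-311+G(d,p)//B3LYP-D3(BJ)/def2-SVP raises the barrier, counted from the separated molecules, by 4.5 kcal/mol; both barriers are in electronic energy in the gas phase. The last single point has a barrier of 23.6 kcal/mol above the separated molecules, in electronic energy at M06-2X/def2-TZVP//B3LYP-D3(BJ)/def2-SVP in the gas phase. Its overall step shows a reaction energy that comes to -34.0 kcal/mol between the separate, relaxed molecules of the two sides, in electronic energy at M06-2X/def2-TZVP//B3LYP-D3(BJ)/def2-SVP in the gas phase. Set against B3LYP-D3(BJ)/def2-SVP, M06-2X/def2-TZVP//B3LYP-D3(BJ)/def2-SVP raises the barrier, counted from the separated molecules, by 5.9 kcal/mol; both barriers are in electronic energy in the gas phase.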